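`C[C:4]#[C:5]C.Fc1c(F)c(F)c([S:1][OH:3])c(F)c1F>>C/[CH:4]=[C:5](\C)[S@:1](c1c(F)c(F)c(F)c(F)c1F)=[O:3]`

`C[C:4]#[C:5]C.COC(=O)C[S:1][OH:3]>>COC(=O)C[S@:1](/[C:5](C)=[CH:4]/C)=[O:3]`

As drawn, from left to right, either reaction is a syn addition of a sulfenic acid to an alkyne over five centres, giving the vinyl sulfoxide.

The one change between the two structures is the group on S1. In the pentafluorophenyl member that group is a benzene ring with fluorine on all five of its remaining carbons. In the (methoxycarbonyl)methyl member it is a methylene carbon bonded to the carbonyl carbon of a methyl ester. The rest of each sulfenic acid is the same: S1 is bonded to O3, and O3 bears H3. The partner is also the same, an alkyne with a chain of four carbons, whose two middle carbons, C4 and C5, each carry a methyl group.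

Both members make and break the same bonds. Two bonds form, C4-H3 and C5-S1, and one breaks, O3-H3. C4-C5 is drawn as a triple bond in the alkyne and as a double bond in the product, and S1-O3 as a single bond in the sulfenic acid and as a double bond in the product. The five centres of the addition are S1, O3, H3, C4 and C5.

The changed group sits directly on S1, an atom that takes on a new bond. No bond within the group forms or breaks, and the group stays attached to S1. Each product is a vinyl sulfoxide. In it, S1 bears O3, the group and C5; C5 keeps its methyl group; and C4 keeps its methyl group and now bears the former H3.

For either member a barrier is the height above the separated molecules; no structure is optimised anew for the other kind of energy: geometries and harmonic frequencies are those of B3LYP-D3(BJ)/def2-SVP; the level B3LYP-D3(BJ)/def2-SVP and the gas phase apply to every barrier here; no lower barrier is named where the two lie within 1.0 kcal/mol; the free energies are for 298.15 K, each molecule taken as an ideal gas at 1 atm; from two separated molecules a barrier in free energy also counts the free motion that is lost when the two move as one at the saddle point, which the electronic energy leaves out.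

The barriers in electronic energy are 12.9 kcal/mol for the pentafluorophenyl member and 11.5 kcal/mol for the (methoxycarbonyl)methyl member: the (methoxycarbonyl)methyl member has the lower barrier, by 1.4 kcal/mol.

In free energy one finds a barrier of 23.2 kcal/mol for the pentafluorophenyl member and of 23.2 kcal/mol for the (methoxycarbonyl)methyl member: the two are the same to the tenth, too close to call.

The change from electronic energy to free energy moves the pentafluorophenyl member's barrier by +10.3 kcal/mol and the (methoxycarbonyl)methyl member's by +11.7 kcal/mol: the gap (the (methoxycarbonyl)methyl member's barrier less the pentafluorophenyl member's) goes from -1.4 kcal/mol to 0.0 kcal/mol and so moves by 1.4 kcal/mol.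

Among 274 counted pairs that 197 reactions of the class form, the sizes of the moves have these medians: 10.3 kcal/mol for a barrier, 0.3 kcal/mol for a gap; for eight of ten gaps the move is 0.7 kcal/mol or less; 119 of the pairs have a gap that is called in electronic energy: in free energy the order is kept in 101 of these, turned round in none and too close to call in 18; this pair is among those counted.

With a further pair of the class in view, the gap in free energy is usually found within 0.7 kcal/mol of the gap in electronic energy; a single barrier is another matter: its median move, 10.3 kcal/mol, is at least twice the gap's, 0.3 kcal/mol; the 0.7 kcal/mol comes from the spread of the gaps' moves and says nothing of the error of the harmonic treatment.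

Here the gap moves by 1.4 kcal/mol, which is beyond the allowance of 0.7 kcal/mol; the pair's order, called in electronic energy, comes too close to call in free energy.

How often such an estimate holds was counted on some computed cases of the class; for further cases it may hold less often.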